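Let me read the drawings. `[Cl:9][C:8][Cl:2]` brings C8 with two chlorines on it, Cl9 and Cl2. The partner `[CH:5]#[C:4]COC(C)(C)C` has a triple bond between C4 and C5. C5 is the end carbon and carries a hydrogen. C4 carries a methylene. In the tert-butoxy member that methylene holds the oxygen of the tert-butoxy group. In the difluoromethyl member, `[CH:5]#[C:4]CC(F)F`, the same methylene holds the difluoromethyl group. That is the one change. The group stands with one carbon between it and C4, and with two atoms between it and C5. C8-C5 forms. C8-C4 forms. The product, `CC(C)(C)OCC1=CC1(Cl)Cl`, holds a three-membered ring.

I have my questions. What does this change do to the barrier? What does it do to each new bond? Where does the step end?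

I need energies now, and what follows is electronic energy at ωB97M-V/def2-TZVP on geometries from B3LYP-D3(BJ)/def2-SVP in the gas phase wherever nothing else is named, with each barrier counted from the separated molecules. I put the two members side by side. Going from the difluoromethyl member to the tert-butoxy member lowers the barrier in electronic energy above the separated molecules at ωB97M-V/def2-TZVP//B3LYP-D3(BJ)/def2-SVP in the gas phase by 1.2 kcal/mol, from 3.7 kcal/mol to 2.5 kcal/mol. The method behind the geometries gives a second pair of barriers, and I note it here. The barrier in electronic energy above the separated molecules at B3LYP-D3(BJ)/def2-SVP in the gas phase for the difluoromethyl member, -1.9 kcal/mol, is higher than that for the tert-butoxy member, -3.0 kcal/mol.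

Next I look at each transition state, one bond at a time. C4 carries the methylene with the varied group beyond it. What distance does C8-C4 have? C8-C4 at the transition state of the tert-butoxy member, 2.14 Å, is longer than that bond at the transition state of the difluoromethyl member, 2.10 Å. Then I move to the end carbon. What distance does C8-C5 have? C8-C5 at the transition state of the difluoromethyl member, 2.56 Å, is shorter than that bond at the transition state of the tert-butoxy member, 2.64 Å. Now I check each member by itself. Within the difluoromethyl member I set its two distances against each other: C8-C5 at the transition state of the difluoromethyl member, 2.56 Å, is longer than C8-C4, 2.10 Å. The tert-butoxy member gets the same check. C8-C5 at the transition state of the tert-butoxy member, 2.64 Å, is longer than C8-C4, 2.14 Å.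

How far have the new bonds come? I need a scale for that, and the bond orders are of Wiberg's kind, in the IAO basis, at B3LYP-D3(BJ)/def2-SVP. Setting the members side by side on that scale, the two members are about the same in the share of its change in bond order that C8-C5 has made and the share of its change in bond order that C8-C4 has made, all at the transition state. Taking one member by itself, at the transition state of the difluoromethyl member, C8-C4 and C8-C5 are about equally far along. Where on the path do the saddle points sit? The transition state is early in both members.

Where does the step end? Each member closes the ring. I set the two reaction energies next to each other. The reaction energy in electronic energy between the separate, relaxed molecules of the two sides at ωB97M-V/def2-TZVP//B3LYP-D3(BJ)/def2-SVP in the gas phase for the difluoromethyl member, -66.3 kcal/mol, is higher than that for the tert-butoxy member, -68.5 kcal/mol.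

One question remains for me: how does the C8-C5 distance at the transition state sit beside the barrier?

In this pair the lower barrier in electronic energy above the separated molecules at ωB97M-V/def2-TZVP//B3LYP-D3(BJ)/def2-SVP in the gas phase goes with the longer C8-C5 distance at the transition state.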